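The bonds to be made and broken carry the atom labels of the drawing: `C[N+:7](C)([CH2-:9])[CH2:1][CH2:3]C1CCC1>>C[N:7](C)[CH3:9].C1CC([CH:3]=[CH2:1])C1`. As drawn, from left to right, this step is an alpha',beta elimination of a free ammonium ylide over five centres, the ylide carbon taking the beta hydrogen, giving an alkene and a tertiary amine. The new bond is H3-C9; H3-C3 and C1-N7 are gone on the product side. The reactant is one neutral molecule, with a positive formal charge on N7 and a negative formal charge on the directly bonded C9. N7 carries four carbons: two methyl groups, the methylene carbon C9 and C1. C1 is a methylene carbon joined to C3, and C3 carries H3, one further hydrogen and a cyclobutyl group. That ring consists of four carbon atoms. The product side holds two separate molecules, neither with a formal charge. In trimethylamine, `C[N:7](C)[CH3:9]`, H3 has passed to C9, which is now a methyl group, and N7 is bonded to three carbons. In vinylcyclobutane, `[CH2:1]=[CH:3]C1CCC1`, C3-C1 rises to a double bond. C1 is the terminal methylene end of that double bond, and C3 carries the ring and one hydrogen. By reaction energy is meant the difference between the separate, relaxed molecules of the two sides; the energies are electronic, in the gas phase; the geometries come from B3LYP-D3(BJ)/def2-SVP and stay the same at both levels. The reaction energy of this step is -48.6 kcal/mol at B3LYP/def2-SVP, -40.7 kcal/mol at B3LYP-D3(BJ)/def2-SVP: the reaction energy shifts by +7.9 kcal/mol. Within the class, over 34 counted steps, shifts run from +6.8 kcal/mol to +7.9 kcal/mol in eight cases of ten, with a median of +7.7 kcal/mol; among those counted, this step lies at the upper end of that span. Given a further step of the class, the estimate of the reaction energy at B3LYP-D3(BJ)/def2-SVP is the value at B3LYP/def2-SVP plus 7.7 kcal/mol, with a margin of 0.9 kcal/mol (how far the span above reaches from its median); the margin is on the shift between the two levels alone, not on how accurate either level is. Worked on this step, -48.6 kcal/mol plus 7.7 kcal/mol makes -40.9 kcal/mol; the value computed at B3LYP-D3(BJ)/def2-SVP is -40.7 kcal/mol, a gap of 0.2 kcal/mol, inside the margin.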